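Which bonds change in the step `CCOC1=[CH:3][C@:5]2(C)[N:8]=[N:6][C@H:7]1[N:9]=[N:4]2>>CCOc1[cH:7][n:6][n:8][c:5](C)[cH:3]1.[N:9]#[N:4]`, along what kind of path, and how high is its barrier?

C5 is a bridgehead carbon that carries a methyl group and is bonded to C3, N8 and N4. C7 is the other bridgehead. It carries one hydrogen and is bonded to N6, N9 and the ring carbon that bears the ethoxy group, and that carbon is doubly bonded to C3. N4 and N9 form one nitrogen bridge between the bridgeheads, and N8 and N6 form a second. The two bonds C5-N4 and N9-C7 break, N4 and N9 leave as `N#N`, and the rest of the molecule is `CCOc1cnnc(C)c1`.

The step drawn here, read from left to right, is a retro-Diels-Alder loss of dinitrogen from the bicyclic adduct of an azine and an alkyne.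

From the structures one would expect the departure of so stable a diatomic to make the step strongly exothermic. An exothermic step of this kind should have an early transition state. The forecaster pictured both bonds breaking in one concerted event through a single saddle, so that the path should run in one stage. The forecaster expected C5-N4 to run ahead of N9-C7, with the second bond catching up afterwards. Partial positive or radical character at C5 should be stabilised by its methyl group and by conjugation into the ethoxy-bearing double bond, whereas the forecaster mistakenly thought that C7 should get no such help: C7 is allylic to the same double bond, though it lacks the methyl group and the oxygen's resonance donation. The forecaster thought that the loss of dinitrogen should be facile, and that the methyl and ethoxy groups should lower the barrier further.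

Now the path. The level is B3LYP-D3(BJ)/def2-SVP in the gas phase and the energies are given in electronic energy, unless something else is named; a barrier is counted from the minimum at the reactant end of the path. By bond order is meant the Wiberg bond order in the IAO basis, by charge the IAO charge.

Take the two bonds C5-N4 and N9-C7: at 2% of the stretch of the path in which the bonds change the electronic energy at B3LYP-D3(BJ)/def2-SVP in the gas phase is 0.4 kcal/mol above the minimum at the reactant end of the path, with C5-N4 at 1.58 Å (bond order 0.83), N9-C7 at 1.57 Å (0.86).

Where does the transition state lie? The transition state comes at 14% of the stretch of the path in which the bonds change. The blind forecast that the transition state would be early holds: the two breaking bonds have made 22% of their change in bond order at the transition state, on average: by that measure (under 40% early, over 60% late) it is early; where it lies on the way, in per cent of the stretch, is another measure.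

How high is the barrier? The calculation puts the climb at a barrier of 2.2 kcal/mol in electronic energy above the minimum at the reactant end of the path at ωB97M-V/def2-TZVP//B3LYP-D3(BJ)/def2-SVP in the gas phase, beside a barrier of 1.1 kcal/mol in electronic energy above the minimum at the reactant end of the path at B3LYP-D3(BJ)/def2-SVP in the gas phase. The blind forecast of 13.0 kcal/mol for the barrier in electronic energy above the minimum at the reactant end of the path at B3LYP-D3(BJ)/def2-SVP in the gas phase came out 11.9 kcal/mol too high.

Do C5-N4 and N9-C7 change together or one after the other? The blind forecast that C5-N4 would change before N9-C7 along the path does not hold: along the path C5-N4 and N9-C7 change together. At the transition state, C5-N4 and N9-C7 are about equally far along. C5-N4 is half changed at 32% of the stretch of the path in which the bonds change, and N9-C7 is half changed at 34% of that stretch.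

The overall shape of the path: the blind forecast that the path would run in one stage holds: the path runs in one stage.

Then look again at C5-N4 and N9-C7: at 23% of the stretch of the path in which the bonds change the electronic energy at B3LYP-D3(BJ)/def2-SVP in the gas phase is 0.2 kcal/mol above the minimum at the reactant end of the path, with C5-N4 at 1.78 Å (bond order 0.57), N9-C7 at 1.75 Å (0.61). At 23% of that stretch the path is not yet at its end: the energy there lies 64.8 kcal/mol above the minimum at the product end of the path. The calculation gives a reaction energy of -64.6 kcal/mol in electronic energy between the minima at the two ends of the path at B3LYP-D3(BJ)/def2-SVP in the gas phase.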